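The forecaster could see two drawn structures, the list of bonds that change and the boat shape asked for; it could see no energy, no length and no bond order. The reactant is `CCC[C:5]([N:8](C)[CH2:9][CH:2]=[CH2:7])=[CH2:3]`, the product `CCC/[C:5](=[N:8]/C)[CH2:3][CH2:7][CH:2]=[CH2:9]`.

What do the drawings alone say? N8 carries a methyl group, the allyl chain that begins at C9, and C5. C5 also carries a propyl group and a double bond to the methylene C3. In the product the chain hangs on C3 through its other end, C7. So C3-C7 forms and N8-C9 breaks. C5-N8 rises to a double bond, and C3-C5 drops to a single bond. In the allyl part C9-C2 rises to a double bond, and C2-C7 drops to a single bond. The reacting atoms C3, C5, N8, C9, C2 and C7 make up a ring of six atoms at the saddle point.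

How high did the forecaster set the barrier? The forecaster reasoned that the lone pair on nitrogen would push C3 toward C7. It thought the nitrogen would part with the allyl group easily, because a double bond to C5 should come in exchange. The forecaster concluded that this would release energy and would ease the climb compared with an all-carbon analogue. It expected the boat to add a penalty from eclipsed allylic fragments.

What of the two lengths? The forecaster thought the lone pair would spread into the allyl fragment (a mistake, as the saturated C9 blocks this and the lone pair is conjugated with the C3-C5 double bond instead) and so would weaken the bond from nitrogen to carbon. It expected that bond to be clearly stretched at the saddle point. The new bond between the carbons should still be long there, in the forecaster's view.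

Where on the path would the saddle point lie? The forecaster judged that breaking would run somewhat in front of making, with neither complete. It expected only a moderate release of energy, so it guessed a central transition state.

Now the calculation, beginning with geometry. For the new bond the optimised saddle point has a C3-C7 distance of 2.36 Å at the transition state, against a C3-C7 distance of 1.55 Å at the product end of the path. The blind forecast of 2.25 Å for C3-C7 at the transition state is 0.11 Å shorter than the calculated value and counts as a hit.

The bond to nitrogen starts from an N8-C9 distance of 1.45 Å at the reactant end of the path, and the saddle point shows an N8-C9 distance of 2.13 Å at the transition state. On this length: the forecast of 1.95 Å for N8-C9 is 0.18 Å shorter than the calculated value.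

How far have the two bonds come? A word on the measures is needed: the charges are IAO charges and the bond orders are of Wiberg's kind, in the IAO basis, at B3LYP-D3(BJ)/def2-SVP. By bond order, C3-C7 has covered 34% of the way to its product bond order at the transition state, while N8-C9 has covered 60% of the way to its product bond order. In the calculation the two forming and breaking bonds have made 47% of their change in bond order on average. As to the place of the saddle point, the blind forecast that the transition state would be central holds: the saddle point is central.

The energy is left. One convention applies: what follows is electronic energy at PBE0-D3(BJ)/def2-TZVP on geometries from B3LYP-D3(BJ)/def2-SVP in the gas phase wherever nothing else is named, with each barrier counted from the minimum at the reactant end of the path. The step ends with a reaction energy of -7.1 kcal/mol in electronic energy between the minima at the two ends of the path at PBE0-D3(BJ)/def2-TZVP//B3LYP-D3(BJ)/def2-SVP in the gas phase. The boat path passes over a 43.0 kcal/mol barrier in electronic energy above the minimum at the reactant end of the path at PBE0-D3(BJ)/def2-TZVP//B3LYP-D3(BJ)/def2-SVP in the gas phase. The blind forecast of 31.0 kcal/mol for the barrier in electronic energy above the minimum at the reactant end of the path at PBE0-D3(BJ)/def2-TZVP//B3LYP-D3(BJ)/def2-SVP in the gas phase lies 12.0 kcal/mol under the calculated value.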